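`Clc1ccc([CH:7]=[N+:8]=[N-:1])cc1.COC(=O)[C:3]#[C:4]C(F)(F)F`

Take the bonds C7-C3 and N1-C4, and find their atoms in this reaction: `Clc1ccc([CH:7]=[N+:8]=[N-:1])cc1.COC(=O)[C:3]#[C:4]C(F)(F)F>>COC(=O)[C:3]1=[C:4](C(F)(F)F)[N:1]=[N:8][C@@H:7]1c1ccc(Cl)cc1`.

As drawn, from left to right, this step is a 1,3-dipolar cycloaddition of a diazo compound to an alkyne.

What are you looking at on the left? One molecule, `[N-:1]=[N+:8]=[CH:7]c1ccc(Cl)cc1`, is the diazo compound. Its C7 carries one hydrogen and a benzene ring with a chlorine para to C7, and a double bond joins C7 to N8, which is joined by a further double bond to the terminal N1. N8 bears a formal plus charge and N1 a formal minus charge. The other molecule, `COC(=O)[C:3]#[C:4]C(F)(F)F`, is the alkyne: C3 and C4 share a triple bond, C3 carries a methyl ester group, and C4 carries a trifluoromethyl group.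

And on the right? You find a single molecule, `COC(=O)[C:3]1=[C:4](C(F)(F)F)[N:1]=[N:8][C@@H:7]1c1ccc(Cl)cc1`, with a five-membered ring made of C3, C4, N1, N8 and C7.

Which bonds are new? C7-C3 forms between the diazo carbon and the alkyne carbon with the ester group. N1-C4 forms between the terminal nitrogen and the alkyne carbon with the trifluoromethyl group.

Which bonds are gone? As drawn, no pair of atoms comes apart. Instead, C7-N8 drops to a single bond, and C3-C4 drops to a double bond.

What has become of the charges and of C7? The formal charges on N8 and N1 are absent from the product, and C7, bonded to its hydrogen, the chlorinated ring, N8 and C3, is drawn as a stereocentre.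

The comparison is of electronic energies in the gas phase; the two levels differ in how the energy is computed, not in the structures: the geometries are those of B3LYP-D3(BJ)/def2-SVP; each reaction energy is taken between the separate, relaxed molecules of the two sides.

This step's reaction energy is -46.2 kcal/mol at B3LYP/def2-SVP and -55.5 kcal/mol at B3LYP-D3(BJ)/def2-SVP; that is a shift of -9.3 kcal/mol.

Over 479 counted steps of this class, the median shift is -7.3 kcal/mol, with eight of ten between -9.5 kcal/mol and -5.5 kcal/mol; among those counted, this step lies inside that span.

With a further step of this class in hand, the estimate of the reaction energy at B3LYP-D3(BJ)/def2-SVP is the value at B3LYP/def2-SVP less 7.3 kcal/mol, with a margin of 2.2 kcal/mol, that span's farthest reach from its median; the margin tells how well the one level can stand in for the other in this class, not how accurate either is.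

Applied to this step, the rule turns -46.2 kcal/mol into -53.5 kcal/mol (less 7.3 kcal/mol), where B3LYP-D3(BJ)/def2-SVP gives -55.5 kcal/mol; the two values lie 2.0 kcal/mol apart, inside the margin.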